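`[cH:11]1[cH:10][n:3][n:7][cH:1][n:2]1.CC(=O)O[CH:5]=[CH2:9]`

Two bonds have to be made, C10-C5 and C1-C9, and every other change in `[cH:11]1[cH:10][n:3][n:7][cH:1][n:2]1.CC(=O)O[CH:5]=[CH2:9]>>CC(=O)O[C@@H:5]1[C@H:10]2[CH:11]=[N:2][C@H:1]([N:7]=[N:3]2)[CH2:9]1` is one of bond order. The step drawn here, read from left to right, is a Diels-Alder reaction of an azine with an alkene.

What are the two molecules? The azine `c1cnncn1` is a six-membered ring of three carbons and three nitrogens. With its labels it is `[cH:11]1[cH:10][n:3][n:7][cH:1][n:2]1`: going round the ring one meets C11, C10, N3, N7, C1 and N2, and then C11 again. N3 and N7 are neighbours, while N2 stands on its own between C1 and C11. Each ring carbon carries one hydrogen and no other group. The alkene `C=COC(C)=O`, labelled `CC(=O)O[CH:5]=[CH2:9]`, holds the double bond C5-C9 and an acetate group joined through oxygen.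

What sits at the reacting atoms? On the azine they are C10 and C1, with two ring atoms on each path between them: C11 and N2 on one, N3 and N7 on the other. C10 has one carbon and one nitrogen as ring neighbours, C11 and N3. C1 has two nitrogens, N7 and N2. On the alkene, C5 carries one hydrogen and the oxygen of the acetate group, and C9 is a methylene end. The substituted carbon C5 joins C10, and the methylene end C9 joins C1.

What becomes of the remaining bonds? C5-C9 drops to a single bond. In the ring, C10-N3, N7-C1, C11-C10 and C1-N2 each drop to a single bond. N3-N7 rises to a double bond, and C11-N2 rises to a double bond. None of these bonds breaks, and the six-membered ring of the azine stays closed.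

What does the product look like? In `CC(=O)O[C@H:5]1[CH2:9][C@@H:1]2[N:2]=[CH:11][C@H:10]1[N:3]=[N:7]2`, C10 and C1 are bridgeheads, each with its hydrogen and three ring neighbours. Three bridges of two atoms each join them: C11 and N2, N3 and N7, C5 and C9. The acetate group stays on C5, which is now a ring carbon next to C10, and C9 is a ring methylene next to C1. The carbonyl carbon and the methyl group of the acetate keep their bonds as drawn.

How far a bond has come means the share that it has made of its change in Wiberg bond order between the path's two ends; energies are electronic, at B3LYP-D3(BJ)/def2-SVP, in the gas phase, counted from the complex of the two partners. The step has a barrier of 24.5 kcal/mol and a reaction energy of -7.0 kcal/mol. The saddle point in numbers: C10-C5 2.24 Å (bond order 0.34) and C1-C9 2.01 Å (bond order 0.47).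

On the mean the two forming bonds have come 43% of their way at the saddle point; the 210 steps of its class computed alike show a median of 42%, eight of ten between 39% and 44%: this step lies at the upper edge of that span, within a point of its end. These steps split at their median reaction energy, -7.0 kcal/mol: the more downhill half has its saddle points at a median of 41%, the other half at 43%: in this class the bonds have come less far at the saddle points of the more downhill steps; this step is of the more downhill half. Its class beside two others computed alike, in the order of their median reaction energies; each gives that median and the median of how far the bonds have come at the saddle points: 65 steps of the kind a loss of carbon dioxide from a dioxazolone to an isocyanate (the Lossen type): -46.0 kcal/mol, 45%; 43 steps of the kind a retro-Diels-Alder loss of an alkene from a bicyclooctadiene to an arene: -10.3 kcal/mol, 50%; this step's own class, 210 steps: -7.0 kcal/mol, 42%. In this step's class the bonds have come within 3 points of the class's median in eight of ten or more of the steps: so much to allow for on a next step of the class; less far the more downhill that next step is. On the same geometries the more reliable ωB97M-V/def2-TZVP gives this step a reaction energy of -13.2 kcal/mol. At ωB97M-V/def2-TZVP the median reaction energy for this step's class would be about -13 kcal/mol in place of -7.0 kcal/mol. At ωB97M-V/def2-TZVP the median reaction energy for the retro-Diels-Alder loss of an alkene from a bicyclooctadiene to an arene would be about -5 kcal/mol in place of -10.3 kcal/mol.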